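The forecaster reasoned that no metal and no acid would assist here. Let us put the step on the board and read it slowly: `[CH3:6][OH:5].COC[C:2](COC(C)=O)=[O:7]>>[CH2:6]=[O:5].COC[C@@H:2](COC(C)=O)[OH:7]`. As drawn, from left to right, this step is an uncatalysed transfer of two hydrogens from an alcohol to a carbonyl group. Partner A is `[CH3:6][OH:5]`, which bears H6, O5, C6 and H5, and partner B is `COC[C:2](=[O:7])COC(C)=O`, which bears C2 and O7.

We begin with the atoms. In partner A, C6 carries H6 and O5 carries H5. In partner B, C2 is the carbonyl carbon, double-bonded to O7, and it stands between a methoxymethyl arm and an acetoxymethyl arm. On the product side the former H6 sits on C2 and the former H5 sits on O7. So H6-C6 and O5-H5 break, H6-C2 and H5-O7 form, C6-O5 rises to a double bond and C2-O7 drops to a single bond.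

Now we follow the forecaster's reasoning from these drawings. The forecaster reasoned that a carbon-hydrogen bond would have to break with no strong activation. It reasoned that the travelling hydrogen would have to cross the gap from C6 to C2. The forecaster reasoned that the oxygens of the two arms would make C2 more electrophilic and would ease the climb somewhat. From these thoughts the forecaster guessed a figure for the barrier.

The forecaster judged partner A a poor hydride donor, and it expected the step to be uphill. It concluded that the transition state should resemble the products and be late. The forecaster reasoned that H6-C6 would be stretched past the midpoint of its travel. It expected O5-H5 to be elongated as well, with H5 closer to a shared position between the two oxygens. It guessed a length for each of these two bonds.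

Before any energy goes on the board, we fix the convention: energies are given in enthalpy at ωB97M-V/def2-TZVP//B3LYP-D3(BJ)/def2-SVP in the gas phase and a barrier is counted from the separated molecules, unless something else is named. For the overall exchange of hydrogens, the calculation arrives at a reaction energy that comes to 3.5 kcal/mol in enthalpy between the separate, relaxed molecules of the two sides at ωB97M-V/def2-TZVP//B3LYP-D3(BJ)/def2-SVP in the gas phase.

Now the climb itself. The saddle point first comes to us with a barrier of 19.8 kcal/mol in electronic energy above the separated molecules at B3LYP-D3(BJ)/def2-SVP in the gas phase. Our working number is a barrier of 26.7 kcal/mol in enthalpy above the separated molecules at ωB97M-V/def2-TZVP//B3LYP-D3(BJ)/def2-SVP in the gas phase, and the blind forecast of 44.0 kcal/mol for the barrier in enthalpy above the separated molecules at ωB97M-V/def2-TZVP//B3LYP-D3(BJ)/def2-SVP in the gas phase came out 17.3 kcal/mol too high.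

What lies along that climb? The path runs in one stage.

Let us stop at the saddle point and pull the two molecules apart, each frozen in its shape there. What does each partner pay to reach that shape? The electronic distortion energy of partner A at B3LYP-D3(BJ)/def2-SVP in the gas phase, 48.6 kcal/mol, is larger than that of partner B, 16.9 kcal/mol. Set against those costs stands an electronic interaction energy of -45.6 kcal/mol between the two distorted partners at the transition state at B3LYP-D3(BJ)/def2-SVP in the gas phase.

Now we take a ruler to the two bonds that must break. On C6, we start from an H6-C6 distance of 1.11 Å at the reactant end of the path and arrive at an H6-C6 distance of 1.34 Å at the transition state. The forecast of 1.40 Å for H6-C6 came out 0.06 Å too long, which counts as a hit.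

Across on O5, the ruler starts at an O5-H5 distance of 0.97 Å at the reactant end of the path and stops at an O5-H5 distance of 1.20 Å at the transition state. The forecast of 1.20 Å for O5-H5 came out exactly right, which counts as a hit.

Partner B receives the two travelling hydrogens, so we measure there too. The forming bond on C2 shows an H6-C2 distance of 1.33 Å and ends at an H6-C2 distance of 1.11 Å at the product end of the path. The forming bond on O7 shows an H5-O7 distance of 1.18 Å at the transition state and ends at an H5-O7 distance of 0.97 Å at the product end of the path.

To follow the electrons we need two further yardsticks: charges are IAO charges and bond orders are Wiberg bond orders in the IAO basis, at B3LYP-D3(BJ)/def2-SVP. On the carbon of partner A we read -0.16 e on C6 at the reactant end of the path and then 0.01 e on C6 at the transition state. Its oxygen goes from -0.55 e on O5 at the reactant end of the path to -0.46 e on O5 at the transition state. On the carbonyl carbon of partner B we read 0.39 e on C2 at the reactant end of the path and then 0.25 e on C2 at the transition state. Its oxygen goes from -0.39 e on O7 at the reactant end of the path to -0.49 e on O7 at the transition state. Counted by whole molecules, partner A has given up 0.22 e of charge at the transition state, and partner B has taken up 0.22 e of charge at the transition state.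

Then the bond orders, beginning with the pair on the hydrogens that leave. The bond order of H6-C6 at the transition state, 0.47, and that of O5-H5, 0.42, are about the same. On the receiving side, the bond order of H6-C2 at the transition state, 0.45, and that of H5-O7, 0.45, are about the same. Between them, the two carbon-oxygen bonds show a bond order of 1.35 for C6-O5 at the transition state and a bond order of 1.28 for C2-O7.

We can now mark the saddle point on the line from reactants to products. The four forming and breaking bonds have made 50% of their change in bond order on average, with a synchronicity of 0.99 at the transition state. H6-C2, H5-O7, H6-C6 and O5-H5 are about equally far along at the transition state. The blind forecast that the transition state would be late does not hold: this is a central transition state.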